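Notes on this one, starting from the groups on the reacting atoms as drawn: `C/[C:6](N)=[C:8](/N)[C:9](O)=[O:4]>>C[C:6]1(N)[O:4][C:9](O)=[C:8]1N`. C6 carries a methyl and an amino group, C8 carries an amino group and the acid carbon C9, and C9 carries a hydroxyl group and the carbonyl oxygen O4. The class of this step gathers steps that start from one molecule, drawn from a public data set and recomputed alike, in each of which, as here, a carbon-oxygen bond forms, a carbon-carbon single bond becomes a double bond, a carbon-carbon double bond becomes a single bond and a carbon-oxygen double bond becomes a single bond. Membership goes by the changing bonds and by which of them share an atom, not by what else the molecule bears; the largest member has 9 non-hydrogen atoms.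

The reactant is an open-chain carboxylic acid, with its carbon-carbon double bond between C6 and C8 and neither of those carbons holding a hydrogen. It is one molecule going to one isomer, with the same atoms on both sides. O4 and C6 start out three bonds apart, linked through C9 and C8. C6-O4 forms, the one new sigma bond of the step. C8-C6 drops to a single bond, C9-C8 rises to a double bond, and C9-O4 drops to a single bond, leaving O4 as an ether-type oxygen. The product is a four-membered ring with one oxygen in it, an oxete. C6 is now a saturated ring carbon bearing the methyl group, the amino group and O4. C9 now bears O4 and the hydroxyl group on the ring double bond, whose other end, C8, bears the amino group.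

Electronic energies in the gas phase, barriers from the minimum at the reactant end of the path; both levels on geometries from B3LYP-D3(BJ)/def2-SVP. This step's barrier reads 49.7 kcal/mol at B3LYP/def2-SVP and 50.3 kcal/mol at B3LYP-D3(BJ)/def2-SVP, a move by +0.6 kcal/mol. The class's own record, 123 steps computed alike: a median move of +0.3 kcal/mol, eight of ten from -0.2 kcal/mol to +0.7 kcal/mol: this step lies inside that span. A small median move, +0.3 kcal/mol: what counts on a next step of this class computed alike is the allowance, 0.5 kcal/mol around the barrier at B3LYP/def2-SVP with the median added: it held in eight of ten or more of these steps. On this step itself the barrier at B3LYP/def2-SVP lies 0.6 kcal/mol from the one at B3LYP-D3(BJ)/def2-SVP; the median added brings it to 50.0 kcal/mol, 0.3 kcal/mol away: within the allowance. The 123 steps counted include this step.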